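Two bonds have to break in `CC(C)O/C=[C:8]1/[CH2:7][C:6](=O)[O:4]1>>CC(C)OC=[C:8]=[CH2:7].O=[C:6]=[O:4]`: C7-C6 and O4-C8. No new bond joins atoms that were apart in the reactant. The reactant holds a four-membered ring of O4, C6, C7 and C8, and that ring opens to give two molecules. C7-C8 rises to a double bond, and C8 then carries two double bonds, as the centre of the allene with its isopropoxy group at one end. C6-O4 rises to a double bond; the carbonyl oxygen stays on C6, and carbon dioxide leaves. As drawn, from left to right, this step is a loss of carbon dioxide from a 4-alkylidene beta-lactone to an allene.

The discussion of this case covers one saddle point. That saddle point and the minima on both sides were optimised at B3LYP-D3(BJ)/def2-SVP, and each further level named here is a single point on those geometries. How high does the saddle point stand over the reactant? How far apart do the levels lie on that height, and what do they say about the two sides of the drawing? What follows is electronic energy at B3LYP-D3(BJ)/def2-SVP in the gas phase wherever nothing else is named, with each barrier counted from the reactant at its lowest located minimum.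

Breaking C7-C6 and O4-C8 means crossing a barrier in electronic energy above the reactant at its lowest located minimum at B3LYP-D3(BJ)/def2-SVP in the gas phase that comes to 47.5 kcal/mol. The second level in this set returns a barrier in electronic energy above the reactant at its lowest located minimum at B3LYP/def2-SVP//B3LYP-D3(BJ)/def2-SVP in the gas phase that comes to 48.3 kcal/mol. The third level yields a barrier in electronic energy above the reactant at its lowest located minimum at M06-2X/def2-TZVP//B3LYP-D3(BJ)/def2-SVP in the gas phase that comes to 53.6 kcal/mol. The fourth brings a barrier in electronic energy above the reactant at its lowest located minimum at ωB97M-V/def2-TZVP//B3LYP-D3(BJ)/def2-SVP in the gas phase that comes to 52.4 kcal/mol.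

Now the two sides of the drawing. For the loss of carbon dioxide, the calculation places a 0.1 kcal/mol reaction energy in electronic energy between the separate, relaxed molecules of the two sides at B3LYP-D3(BJ)/def2-SVP in the gas phase. The second level has a -3.0 kcal/mol reaction energy in electronic energy between the separate, relaxed molecules of the two sides at B3LYP/def2-SVP//B3LYP-D3(BJ)/def2-SVP in the gas phase. Next comes a -1.5 kcal/mol reaction energy in electronic energy between the separate, relaxed molecules of the two sides at M06-2X/def2-TZVP//B3LYP-D3(BJ)/def2-SVP in the gas phase. The fourth level ends the series with a -0.2 kcal/mol reaction energy in electronic energy between the separate, relaxed molecules of the two sides at ωB97M-V/def2-TZVP//B3LYP-D3(BJ)/def2-SVP in the gas phase.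

How far does each single point stand from the level of the geometries? Taking the levels in the same order, going from B3LYP-D3(BJ)/def2-SVP to B3LYP/def2-SVP//B3LYP-D3(BJ)/def2-SVP, in electronic energy in the gas phase, moves the barrier, counted from the reactant at its lowest located minimum, by 0.8 kcal/mol, which counts as about the same. For the third level, going from B3LYP-D3(BJ)/def2-SVP to M06-2X/def2-TZVP//B3LYP-D3(BJ)/def2-SVP, in electronic energy in the gas phase, raises the barrier, counted from the reactant at its lowest located minimum, by 6.1 kcal/mol. For the fourth, going from B3LYP-D3(BJ)/def2-SVP to ωB97M-V/def2-TZVP//B3LYP-D3(BJ)/def2-SVP, in electronic energy in the gas phase, raises the barrier, counted from the reactant at its lowest located minimum, by 4.9 kcal/mol.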